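I start with the drawing. `O=[S:3]1CCC1.CC(C)[C:9](=[O:5])[O:1][OH:4]>>O=[S:3]1(=[O:4])CCC1.CC(C)[C:9]([OH:5])=[O:1]` On the left sits a four-membered ring with three methylene groups in it. S3 is its sulfur. It carries two ring carbons and one oxygen by a double bond. The other molecule holds the reacting chain. C9 carries a branched carbon with two methyl groups. C9 also has O5 by a double bond and O1 by a single bond. O1 is joined to O4, and O4 bears H4.

Now I compare the two sides. On the right, S3 carries two oxygens, and O4 is the new one. The former H4 sits on O5. Two bonds form: S3-O4 and H4-O5. Two bonds break: O4-H4 and O4-O1. The drawing also moves the double bond at C9: C9-O5 drops to a single bond, and O1-C9 rises to a double bond. The methylene groups and the two methyl groups stay as drawn on both sides. That is all the drawing gives me. The rest is open.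

As drawn, from left to right, this step is an oxidation of a sulfoxide to a sulfone by a peracid. The barrier is computed for the neutral sulfoxide and the neutral peracid in the gas phase, so it gives no rate, and this step alone does not show how a sulfoxide compares with its sulfide.

I fix my terms now. What follows is electronic energy at B3LYP-D3(BJ)/def2-SVP in the gas phase, with each barrier counted from the complex of the two partners, wherever nothing else is named. The bond orders are of Wiberg's kind, in the IAO basis.

I follow O4, the atom that changes partners. S3-O4, O4-O1 and O4-H4 all run through it. H4-O5 is the fourth bond I keep in view. The point at 23% of the stretch of the path in which the bonds change has an electronic energy at B3LYP-D3(BJ)/def2-SVP in the gas phase of 12.4 kcal/mol above the complex of the two partners, with 2.24 Å for S3-O4 (bond order 0.21), 1.70 Å for H4-O5 (0.12), 1.00 Å for O4-H4 (0.74), 1.67 Å for O4-O1 (0.68).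

Where does the transition state lie? The transition state lies at 40% of the stretch of the path in which the bonds change. How high does it stand? The climb comes out as a 14.2 kcal/mol barrier above the complex of the two partners, in electronic energy at B3LYP-D3(BJ)/def2-SVP in the gas phase. Beside it stands a 23.9 kcal/mol barrier above the complex of the two partners, in electronic energy at ωB97M-V/def2-TZVP//B3LYP-D3(BJ)/def2-SVP in the gas phase. How far have the bonds come at that saddle point? Judged by how far the bond changes have come at the transition state, 25% on average (under 40% early, over 60% late), the transition state is early; the per cent of the stretch says where it lies on the way, which is another measure.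

Do the bonds change together or one after the other? Along the path O4-O1 changes before S3-O4, and along the path S3-O4 changes before H4-O5. I take O4-O1 by itself. O4-O1 has made half of its change by 40% of the stretch of the path in which the bonds change. Then S3-O4. S3-O4 has made half of its change by 60% of that stretch. H4 remains to be placed. Along the path H4-O5 and O4-H4 change together. I write down the shape of the path. Along the path the bonds change in one stage.

Now I turn to S3-O4 and H4-O5, the bonds that form, and to O4-H4 and O4-O1, the bonds that break. I read all four at the closing point of the stretch. The point at 100% of the stretch of the path in which the bonds change has an electronic energy at B3LYP-D3(BJ)/def2-SVP in the gas phase of 26.8 kcal/mol below the complex of the two partners, with 1.61 Å for S3-O4 (bond order 1.02), 1.01 Å for H4-O5 (0.69), 1.59 Å for O4-H4 (0.16), 2.33 Å for O4-O1 (0.02). The point at 100% of that stretch is not the path's end: its energy stands 34.5 kcal/mol above the minimum at the product end of the path. The calculation gives a -61.3 kcal/mol reaction energy between the minima at the two ends of the path, in electronic energy at B3LYP-D3(BJ)/def2-SVP in the gas phase. Oxidised sulfur needs a larger basis than def2-SVP. This step's reaction energy is better taken from ωB97M-V/def2-TZVP, which on the same geometries gives -76.7 kcal/mol.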